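What sits on and next to the reacting atoms in `C[C:5]#[N+:2][S-:1].C[C:7](C)=[CH:9]C=O>>C[C:5]1=[N:2][S:1][C:7](C)(C)[C@H:9]1C=O`?

As drawn, from left to right, this step is a 1,3-dipolar cycloaddition of a nitrile sulfide to an alkene.

In the nitrile sulfide `C[C:5]#[N+:2][S-:1]`, a methyl group stands on C5, and C5 is triple-bonded to N2. N2 carries the formal plus charge, and S1, the terminal atom, carries the formal minus charge. In the alkene `C[C:7](C)=[CH:9]C=O`, C7 bears two methyl groups and is double-bonded to C9. C9 bears one hydrogen and an aldehyde group.

Which bonds change between these atoms? Two bonds form: C5-C9 joins the methyl-bearing carbon of the nitrile sulfide to the aldehyde-bearing carbon of the alkene, and S1-C7 joins the sulfur to the carbon with the two methyl groups. C9-C7 drops to a single bond. C5-N2 is drawn triple in the nitrile sulfide and double in the product.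

What does the drawing give at the end? The product `C[C:5]1=[N:2][S:1][C:7](C)(C)[C@H:9]1C=O` is a five-membered ring of C5, N2, S1, C7 and C9, and it has no formal charges. C9 is drawn as a stereocentre.

Every barrier is taken from the separated molecules; nothing was optimised in a solvent model: the gas-phase geometries are kept, and the energy in such a model is computed on them as they are; barriers are told in electronic energy, at B3LYP-D3(BJ)/def2-SVP.

From the gas phase to a conductor-like polarizable continuum model of toluene this step's barrier goes from 2.8 kcal/mol to 5.1 kcal/mol, a shift of +2.3 kcal/mol with the change of medium.

Among the steps counted for the class, 570 in all, this change of medium moves the barrier by +1.4 kcal/mol in the median; +0.9 kcal/mol to +2.3 kcal/mol covers eight of ten steps; this step, itself counted, lies at the upper edge of that span.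

Where a further step of this class comes in, to get the barrier in the conductor-like model of toluene, add 1.4 kcal/mol to the one in the gas phase; the margin on that is 0.9 kcal/mol, the span's greatest distance from the median; that margin is on the change of medium alone; more than half of the median shift is margin here (0.9 kcal/mol of 1.4 kcal/mol): the direction carries to a further step, the size much less so.

Taking this step as the case, 2.8 kcal/mol plus 1.4 kcal/mol is 4.2 kcal/mol; the calculation in the conductor-like model of toluene gives 5.1 kcal/mol, so that 0.9 kcal/mol lies between the two, inside the margin; without the 1.4 kcal/mol of the rule the gap is 2.3 kcal/mol.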